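Take the ring of five reacting atoms at the saddle point of this step: `[CH2:6]=[S+:2][O-:9].Fc1c(F)c(F)c([C:8]#[CH:4])c(F)c1F>>Fc1c(F)c(F)c([C:8]2=[CH:4][O:9][S:2][CH2:6]2)c(F)c1F`. Which atoms make up that ring? Read the labels with me. From `[CH2:6]=[S+:2][O-:9]` come three atoms in a chain: the methylene carbon C6, the sulfur S2 and the oxygen O9. From the alkyne `[CH:4]#[C:8]c1c(F)c(F)c(F)c(F)c1F` come two: the terminal carbon C4, which carries a hydrogen, and C8, which carries the pentafluorophenyl group.

What does the chain look like as drawn? You see C6 double-bonded to S2, a formal positive charge on S2, and O9 singly bonded to S2 with a formal negative charge. The chain therefore has two ends, C6 and O9, with S2 between them. And the alkyne? C4 and C8 are joined by a triple bond, and the pentafluorophenyl group stands on C8. No bond of that aryl ring changes in this step.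

Which end of the chain meets which alkyne carbon? The product tells you: `Fc1c(F)c(F)c([C:8]2=[CH:4][O:9][S:2][CH2:6]2)c(F)c1F`. There C6 is bonded to C8 and O9 is bonded to C4, so C6-C8 forms and O9-C4 forms in the same step. What becomes of the multiple bonds? C6-S2 drops to a single bond. C8-C4, a triple bond in the alkyne, drops to a double bond, with the aryl group on C8 and the hydrogen on C4. You will find S2-O9 drawn as a single bond on both sides. Now walk round the product: C8, C4, O9, S2, C6 and back to C8. That is a ring of five atoms as drawn, and it bears no formal charges.

What does it cost to reach the saddle point of this step?

Energies are electronic, at B3LYP-D3(BJ)/def2-SVP; the barrier is counted from the complex of the two partners; each number in a solvent rests on single points at the gas-phase geometries and is set against the gas phase; 0.5 kcal/mol or less counts as about the same. In the calculation this step has a barrier of 20.5 kcal/mol in the gas phase. In acetonitrile the conductor-like model raises the barrier by 0.1 kcal/mol and SMD lowers it by 1.3 kcal/mol: the first counts as about the same as in the gas phase. In toluene the conductor-like model leaves the barrier unchanged to the tenth of a kcal/mol and SMD lowers it by 1.1 kcal/mol: the first counts as about the same as in the gas phase. Between the two solvents in the conductor-like model the barrier differs by 0.1 kcal/mol, which counts as about the same. Charges are IAO charges. The labelled atoms are the methylene carbon C6, the sulfur S2, the oxygen O9, the terminal alkyne carbon C4 and the aryl-bearing carbon C8 as drawn: C6-C8 and O9-C4 form, C6-S2 drops to a single bond and C8-C4 drops to a double bond. At the transition state the labelled atoms bear 0.46 e less charge, signs aside, than at the reactant end of the path. Take 100 steps computed alike whose labelled atoms bear over 0.10 e less charge, signs aside, at the transition state: acetonitrile in the conductor-like model lowers the barrier in 31 of them, leaves it about the same in 35 and raises it in 34; this step is among the 35 with about the same barrier; in SMD acetonitrile lowers this step's barrier. With the geometries unchanged, a better level, ωB97M-V/def2-TZVP, gives this step a gas-phase barrier of 27.6 kcal/mol.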